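First thought on seeing the structures: the forecaster reasoned that the two unsaturated ends of this chain should react with each other. Notes to self, the step as drawn: `F[C:7](CCC/[CH:8]=[CH:5]/[CH:3]=[CH2:9])=[CH2:1]>>F[C@@:7]12CCC[C@H:8]1[CH:5]=[CH:3][CH2:9][CH2:1]2`. As drawn, from left to right, this step is an intramolecular Diels-Alder reaction.

Reading the drawing. The conjugated chain runs C8, C5, C3, C9, with C9 as a methylene end. C7 carries the fluorine and a double bond to C1, which is the other methylene end. Three methylene groups link C7 to C8. The new bonds are C9-C1 and C8-C7, and two bonds form in all. C3-C5 rises to a double bond. C9-C3, C5-C8 and C1-C7 each drop to a single bond. The product is drawn with a five-membered ring fused to a six-membered ring. The transition state in these notes has a trans ring fusion.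

Now the forecaster's route to a barrier. The forecaster reasoned that the dienophile had no conjugating acceptor and that fluorine would be only a weak perturbation. It reasoned that the diene would have to pay for reaching the right conformation. The forecaster also argued that the short tether would span the forming ring awkwardly in the trans arrangement. That should push the barrier above what a long tether would give. A number came out of those three thoughts, and it stays for the verdict below.

Then the lengths. The forecaster reasoned that the forming bond between two substituted carbons should be the longer one, C8-C7. The forecaster expected C9-C1 between the two unsubstituted ends to be the shorter. As for the look of the saddle point, the forecaster concluded that both lengths and the exothermic product pointed to a central transition state.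

Over to the calculation. Energies are given in electronic energy at M06-2X/def2-TZVP//B3LYP-D3(BJ)/def2-SVP in the gas phase and a barrier is counted from the reactant at its lowest located minimum, unless something else is named. The saddle point has a single imaginary frequency of 520i cm-1, and the path runs in one stage.

How high is it? The calculation puts it at a 28.5 kcal/mol barrier at M06-2X/def2-TZVP//B3LYP-D3(BJ)/def2-SVP in the gas phase, in electronic energy, above the reactant at its lowest located minimum. The blind forecast of 28.0 kcal/mol for the barrier in electronic energy above the reactant at its lowest located minimum at M06-2X/def2-TZVP//B3LYP-D3(BJ)/def2-SVP in the gas phase proved 0.5 kcal/mol too low, which counts as a hit. For the whole step, the other number to keep is a reaction energy of -33.4 kcal/mol at M06-2X/def2-TZVP//B3LYP-D3(BJ)/def2-SVP in the gas phase, in electronic energy, between the reactant and the product, each at its lowest located minimum.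

How long are the forming bonds at the saddle point? The optimised structure has C9-C1 measuring 2.21 Å at the transition state. The forecast of 2.15 Å for C9-C1 proved 0.06 Å too short, which counts as a hit. The second new bond appears with C8-C7 measuring 2.26 Å. The forecast of 2.35 Å for C8-C7 proved 0.09 Å too long, which counts as a hit. For scale, the finished ring bonds come out as C9-C1 measuring 1.54 Å at the product end of the path and C8-C7 measuring 1.53 Å.

Next, how far the bonding has come. By bond order is meant the Wiberg bond order in the IAO basis, by charge the IAO charge, at B3LYP-D3(BJ)/def2-SVP. The new bonds carry a bond order of 0.40 for C9-C1 at the transition state and a bond order of 0.32 for C8-C7. Along the old chain the saddle point has a bond order of 1.50 for C9-C3, a bond order of 1.38 for C3-C5 and a bond order of 1.49 for C5-C8. The old alkene stands at a bond order of 1.47 for C1-C7.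

Charges on the two methylene ends, for the record: the reactant has -0.29 e on C9 at the reactant end of the path, and the saddle point has -0.26 e on C9 at the transition state. On the alkene end, the pair reads as -0.37 e on C1 at the reactant end of the path and -0.32 e on C1 at the transition state.

The motion across the saddle point is worth a line too. C9-C1 makes up 58% of the stretching of the two forming bonds in the imaginary mode, and C8-C7 makes up 42% of the stretching of the two forming bonds in the imaginary mode.

Last, progress along each new bond. C9-C1 stands at 40% of its change in bond order at the transition state, and C8-C7 stands at 33% of its change in bond order. The two forming bonds have made 36% of their change in bond order on average. The blind forecast that the transition state would be central does not hold: this is an early transition state.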